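`[CH3:3][OH:5].COC(=O)C[N:2]=[C:7](C)C`

What does changing the group on N2 do to this transfer of two hydrogens from methanol to an imine?

Begin with the drawn reaction of the (methoxycarbonyl)methyl member: `[CH3:3][OH:5].COC(=O)C[N:2]=[C:7](C)C>>[CH2:3]=[O:5].COC(=O)C[NH:2][CH:7](C)C`. Methanol, `[CH3:3][OH:5]`, is the same partner in both members, and C7 carries two methyl groups in both. In this member, N2 bears a methylene that leads on to the ester group. In the other member, `C[C:7](C)=[N:2]c1c(F)c(F)c(F)c(F)c1F`, N2 bears the pentafluorophenyl ring directly. The change therefore sits on an atom that takes part in the reaction. H3 moves from C3 to C7 and H5 moves from O5 to N2: H3-C3 and O5-H5 break, while H3-C7 and H5-N2 form. C7-N2 drops to a single bond and C3-O5 rises to a double bond.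

The forecaster reasoned that the transfer of H3 to C7 would be the demanding part. From the structures one would expect a ring directly on N2 to make C7 more electrophilic than a methylene with its ester group could. The forecaster judged that the weaker basicity of N2 would be compensated by charge pushed onto it during the hydride transfer. The forecaster expected the pentafluorophenyl member to have the lower barrier by a clear margin.

What follows is electronic energy at ωB97M-V/def2-TZVP on geometries from B3LYP-D3(BJ)/def2-SVP in the gas phase wherever nothing else is named, with each barrier counted from the separated molecules. The blind forecast that the pentafluorophenyl member would have the lower barrier does not hold: the barrier in electronic energy above the separated molecules at ωB97M-V/def2-TZVP//B3LYP-D3(BJ)/def2-SVP in the gas phase for the (methoxycarbonyl)methyl member, 28.8 kcal/mol, is lower than that for the pentafluorophenyl member, 34.8 kcal/mol. On the size of the gap, the blind forecast of 3.0 kcal/mol for the gap by which the pentafluorophenyl member would lie below the other, both barriers taken in electronic energy above the separated molecules at ωB97M-V/def2-TZVP//B3LYP-D3(BJ)/def2-SVP in the gas phase, came out 9.0 kcal/mol too large. Stated from one member to the other, the barrier in electronic energy above the separated molecules at ωB97M-V/def2-TZVP//B3LYP-D3(BJ)/def2-SVP in the gas phase of the (methoxycarbonyl)methyl member lies 6.0 kcal/mol below that of the pentafluorophenyl member.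

Now to the transition states, beginning on the atom that carries the change. How long is the new H5-N2 contact? H5-N2 at the transition state of the pentafluorophenyl member, 1.15 Å, is longer than that bond at the transition state of the (methoxycarbonyl)methyl member, 1.11 Å. For the share of each change in bonding, the bond orders are of Wiberg's kind, in the IAO basis, at B3LYP-D3(BJ)/def2-SVP. The share of its change in bond order that H5-N2 has made at the transition state of the pentafluorophenyl member, 65%, and that at the transition state of the (methoxycarbonyl)methyl member, 70%, are about the same.

What about the bond that gives up H5? O5-H5 at the transition state of the pentafluorophenyl member, 1.36 Å, is shorter than that bond at the transition state of the (methoxycarbonyl)methyl member, 1.47 Å, and the share of its change in bond order that O5-H5 has made at the transition state of the (methoxycarbonyl)methyl member, 71%, is larger than that at the transition state of the pentafluorophenyl member, 65%. Within each member, O5-H5 and H5-N2 are about equally far along at the transition state of the pentafluorophenyl member, and O5-H5 and H5-N2 are about equally far along at the transition state of the (methoxycarbonyl)methyl member.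

Then comes H3, on its way between the two carbons. Along the forming bond, H3-C7 at the transition state of the (methoxycarbonyl)methyl member, 1.55 Å, is longer than that bond at the transition state of the pentafluorophenyl member, 1.49 Å. On the breaking side, the calculation finds an H3-C3 distance of 1.25 Å at the transition state of the (methoxycarbonyl)methyl member beside an H3-C3 distance of 1.28 Å at the transition state of the pentafluorophenyl member. The share of its change in bond order that H3-C3 has made at the transition state of the (methoxycarbonyl)methyl member, 34%, is smaller than that at the transition state of the pentafluorophenyl member, 40%. At the transition state of the pentafluorophenyl member, H3-C3 and H3-C7 are about equally far along, and H3-C3 and H3-C7 are about equally far along at the transition state of the (methoxycarbonyl)methyl member.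

How do the two hydrogens compare within each structure? At the transition state of the pentafluorophenyl member, O5-H5 is further along than H3-C3, and at the transition state of the (methoxycarbonyl)methyl member, O5-H5 is further along than H3-C3. The transition state is central in both members.

Where does the step end? The reaction energy in electronic energy between the separate, relaxed molecules of the two sides at ωB97M-V/def2-TZVP//B3LYP-D3(BJ)/def2-SVP in the gas phase for the pentafluorophenyl member, 0.6 kcal/mol, and that for the (methoxycarbonyl)methyl member, 0.0 kcal/mol, are about the same.

Which distance at the transition state goes along with the barrier here?

In this pair the lower barrier in electronic energy above the separated molecules at ωB97M-V/def2-TZVP//B3LYP-D3(BJ)/def2-SVP in the gas phase goes with the longer O5-H5 distance at the transition state.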